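What does this step do to its atoms, and what do two kinds of calculation give for its barrier?

Start with the drawing: `[CH:8]#[N+:7][CH2-:4].C[C:6]1=[CH:3]C1>>C[C@@:6]12C[C@@H:3]1[CH2:4][N:7]=[CH:8]2`. As drawn, from left to right, this step is a 1,3-dipolar cycloaddition of a nitrile ylide to an alkene.

In the ylide `[CH:8]#[N+:7][CH2-:4]`, C8 bears one hydrogen and is triply bonded to N7, which carries the formal positive charge; C4 is a methylene end with the formal negative charge. In the alkene `C[C:6]1=[CH:3]C1`, C6 and C3 are the doubly bonded carbons of a three-membered ring; C6 bears a methyl group, C3 one hydrogen, and a ring methylene group links the two. Two bonds form, C8-C6 and C4-C3, and C6-C3 drops to a single bond. The product has a new five-membered ring, fused to the three-membered ring along C6-C3, and a carbon-nitrogen double bond between N7 and C8. C6 now bears four carbons, and C3 three carbons and one hydrogen.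

Barriers from the separated molecules, in electronic energy, in the gas phase, on geometries optimised at B3LYP-D3(BJ)/def2-SVP. This step's barrier reads 5.0 kcal/mol at M06-2X/def2-TZVP and 4.8 kcal/mol at ωB97M-V/def2-TZVP, a move by -0.2 kcal/mol. For that change the class's median is -0.2 kcal/mol over 105 steps computed alike; eight of ten lie between -0.5 kcal/mol and +0.1 kcal/mol; this step lies inside that span. The class's median move is small, -0.2 kcal/mol, so it is the allowance that counts; for a next step of this class computed alike, add the class's median to its barrier at M06-2X/def2-TZVP and allow 0.3 kcal/mol either way for the barrier at ωB97M-V/def2-TZVP: it held in eight of ten or more of these steps. This step's own barriers, 5.0 kcal/mol at M06-2X/def2-TZVP and 4.8 kcal/mol at ωB97M-V/def2-TZVP, differ by 0.2 kcal/mol; adding the median gives 4.8 kcal/mol and leaves 0.0 kcal/mol: within the allowance. The 105 steps counted include this step.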